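`COC(=O)O[C:9]1=[C:4](C(F)(F)F)[C@H:1]2CC[C@@H:7]1[C:8]2=[O:2]`

C8 is a ketone carbon: it carries O2 and bridges the ring carbons C1 and C7. Next to C1 stands C4, which bears the trifluoromethyl group. Next to C7 stands C9, which bears the oxygen of a methyl carbonate group. C4 and C9 are joined by a double bond, and two methylene groups link C1 and C7 to complete a six-membered ring. The step as drawn is `COC(=O)O[C:9]1=[C:4](C(F)(F)F)[C@H:1]2CC[C@@H:7]1[C:8]2=[O:2]>>COC(=O)O[C:9]1=[CH:7]CC[CH:1]=[C:4]1C(F)(F)F.[C-:8]#[O+:2]`.

Which bonds change? Reading the two sides, C1-C8 and C7-C8 break, and C8 leaves with O2 as carbon monoxide. C1-C4 rises to a double bond, C9-C7 rises to a double bond, C8-O2 rises to a triple bond, and C4-C9 drops to a single bond. The step drawn here, read from left to right, is a cheletropic loss of carbon monoxide from a cyclic ketone to a diene.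

How high is the barrier to this step, and how far does that number differ from level to level? The saddle point and the minima on both sides were optimised at B3LYP-D3(BJ)/def2-SVP in the gas phase; every other level here is a single point on those geometries. Unless the sentence names something else, read every energy as electronic energy at B3LYP-D3(BJ)/def2-SVP in the gas phase and every barrier as measured from the reactant at its lowest located minimum.

What does each of the other levels do to the barrier? The dispersion term comes first. At B3LYP-D3(BJ)/def2-SVP, in electronic energy, the D3(BJ) dispersion term lowers the barrier, counted from the reactant at its lowest located minimum, by 1.3 kcal/mol.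

The next single point changes both the functional and the basis set. From B3LYP-D3(BJ)/def2-SVP to M06-2X/6-311+G(d,p)//B3LYP-D3(BJ)/def2-SVP the barrier, counted from the reactant at its lowest located minimum, moves by 0.9 kcal/mol: the two values count as about the same; both barriers are in electronic energy in the gas phase.

The one after it keeps the basis set of the geometry's own level and changes the functional. From B3LYP-D3(BJ)/def2-SVP to PBE0-D3(BJ)/def2-SVP//B3LYP-D3(BJ)/def2-SVP the barrier, counted from the reactant at its lowest located minimum, rises by 7.1 kcal/mol; both barriers are in electronic energy in the gas phase.

The last single point again changes both the functional and the basis set. From B3LYP-D3(BJ)/def2-SVP to ωB97X-D/def2-TZVP//B3LYP-D3(BJ)/def2-SVP the barrier, counted from the reactant at its lowest located minimum, rises by 6.3 kcal/mol; both barriers are in electronic energy in the gas phase.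

How high, then, is the barrier at each level? With the saddle point and the minima on both sides kept as optimised at B3LYP-D3(BJ)/def2-SVP, the barrier in electronic energy above the reactant at its lowest located minimum in the gas phase comes to 35.4 kcal/mol at B3LYP-D3(BJ)/def2-SVP, 36.7 kcal/mol at B3LYP/def2-SVP, 36.3 kcal/mol at M06-2X/6-311+G(d,p), 42.5 kcal/mol at PBE0-D3(BJ)/def2-SVP and 41.7 kcal/mol at ωB97X-D/def2-TZVP.

What remains is the energy of the two sides, with the diene and carbon monoxide set against the ketone. For these separate molecules, the calculation arrives at a reaction energy that comes to 10.8 kcal/mol in electronic energy between the separate, relaxed molecules of the two sides at B3LYP-D3(BJ)/def2-SVP in the gas phase. Beside it stands a reaction energy that comes to 6.9 kcal/mol in electronic energy between the separate, relaxed molecules of the two sides at B3LYP/def2-SVP//B3LYP-D3(BJ)/def2-SVP in the gas phase. Next comes a reaction energy that comes to 5.7 kcal/mol in electronic energy between the separate, relaxed molecules of the two sides at M06-2X/6-311+G(d,p)//B3LYP-D3(BJ)/def2-SVP in the gas phase. The following single point brings a reaction energy that comes to 21.7 kcal/mol in electronic energy between the separate, relaxed molecules of the two sides at PBE0-D3(BJ)/def2-SVP//B3LYP-D3(BJ)/def2-SVP in the gas phase. The last entry is a reaction energy that comes to 9.8 kcal/mol in electronic energy between the separate, relaxed molecules of the two sides at ωB97X-D/def2-TZVP//B3LYP-D3(BJ)/def2-SVP in the gas phase.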